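`C/[N:9]=[CH:5]/[CH:1]=[C:7](/C(F)F)[O:2][SiH:3](C)C`

Silicon Si3 bears one hydrogen and two methyl groups and is bonded to O2. O2 sits on C7, which also carries a difluoromethyl group. At the other reacting atom, N9 bears a methyl group and is joined by a double bond to C5. The reaction as drawn is `C/[N:9]=[CH:5]/[CH:1]=[C:7](/C(F)F)[O:2][SiH:3](C)C>>C[N:9](/[CH:5]=[CH:1]\[C:7](C(F)F)=[O:2])[SiH:3](C)C`.

As drawn, from left to right, this step is a 1,5-shift of a silyl group from oxygen to nitrogen.

What links these two ends in the reactant? One chain runs N9, C5, C1, C7, O2, with an imine at one end and a silyl enol ether at the other. It has double bonds at N9-C5 and C1-C7 and a single bond at C5-C1, and C5 and C1 each bear one hydrogen.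

Which bonds change? O2-Si3 breaks and N9-Si3 forms. Along the chain, N9-C5 drops to a single bond, C5-C1 rises to a double bond, C1-C7 drops to a single bond, and C7-O2 rises to a double bond.

What is new in the product `C[N:9](/[CH:5]=[CH:1]\[C:7](=[O:2])C(F)F)[SiH:3](C)C`? Silicon now sits on N9, beside the methyl group, and O2 is the bare oxygen of a ketone at C7, next to the difluoromethyl group.

One level throughout, B3LYP-D3(BJ)/def2-SVP, geometries and harmonic frequencies included; 298.15 K, an ideal gas at 1 atm; in this class one molecule passes through the saddle point; each barrier is taken from the reactant at its lowest located minimum.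

From electronic to Gibbs free energy a barrier adds three changes: zero-point energy, thermal enthalpy, and entropy times minus the temperature.

In free energy the barrier of this step reads 6.3 kcal/mol, in electronic energy 4.4 kcal/mol: they differ by the correction, +1.9 kcal/mol.

+2.3 kcal/mol is the median correction over 65 of the class's steps, and +1.5 kcal/mol to +3.5 kcal/mol holds four in five of them; the step told here lies inside that range.

The rule to carry over: electronic barrier plus 2.3 kcal/mol gives the barrier in free energy, within 1.2 kcal/mol for at least four in five counted steps.

This step's own sum, 6.7 kcal/mol, misses the computed 6.3 kcal/mol by 0.4 kcal/mol: inside the margin.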